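`C[C:7](=O)[N:1](N)[CH:5]=O`

Start at N1 in `C[C:7](=O)[N:1](N)[CH:5]=O`, and look at what sits on it. You find three groups: an acetyl group through C7, a formyl group through C5, and an amino group through a nitrogen that carries no label. That makes the molecule a hydrazine with both of its acyl groups on one nitrogen. What do the two carbons bear? C7 has a methyl group and a carbonyl oxygen beside its bond to N1, and C5 has a carbonyl oxygen and the hydrogen H5 beside its bond to N1. Now take the whole reaction as drawn: `C[C:7](=O)[N:1](N)[CH:5]=O>>C[CH:7]=O.N[N:1]=[C:5]=O`. A class means here the same pattern of bonds that form, break or change their order, between the same elements; its members are steps of two public data sets, computed anew.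

Which bonds have to change? Compare the two sides atom by atom. H5 stands on C5 on the left and on C7 on the right, so C5-H5 breaks and C7-H5 forms. The acetyl carbon has parted from the nitrogen as well: N1-C7 breaks. And N1-C5, a single bond on the left, rises to a double bond. The amino group, the methyl group and the two carbonyl oxygens carry no changing bond. What do you have on the right? One product is acetaldehyde, `C[CH:7]=O`, where the new C7-H5 bond gives C7 a hydrogen in the place of its nitrogen. The other is an isocyanate, `N[N:1]=[C:5]=O`, where C5 now bears two double bonds, one to N1 and one to its oxygen, and N1 keeps the amino group. And the saddle point between the two sides? There the reacting atoms C7, N1, C5 and H5 form a ring of four atoms.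

Electronic energies in the gas phase, barriers from the minimum at the reactant end of the path; both levels on geometries from B3LYP-D3(BJ)/def2-SVP. This step's barrier is 76.9 kcal/mol at M06-2X/def2-TZVP and 74.7 kcal/mol at ωB97M-V/def2-TZVP: it moves by -2.2 kcal/mol. Its class, 86 steps computed alike, has a median of -1.1 kcal/mol for that change, with eight of ten from -2.0 kcal/mol to -0.3 kcal/mol: this step lies under the lower end of that span. In eight of ten or more of these steps the class's median, added to the barrier at M06-2X/def2-TZVP, gave the barrier at ωB97M-V/def2-TZVP to within 0.9 kcal/mol: on a next step of the class computed alike allow for that much. On this step itself 76.9 kcal/mol with the median added gives 75.8 kcal/mol, 1.1 kcal/mol from the 74.7 kcal/mol at ωB97M-V/def2-TZVP: outside that allowance; with nothing added the two barriers lie 2.2 kcal/mol apart; this step is itself among the 86 steps counted.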